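For `C[Si](C)(C)OC[C@:4]1([O:5]C)[N:8]=[N:2]1>>C[Si](C)(C)OC[C:4][O:5]C.[N:8]#[N:2]`, how far along its path does the saddle point lie, how does that go with the reaction energy, and where does this step stand among the other steps of its class?

C4-N8 and C4-N2 are the two bonds that have to be broken, and no new bond between separate atoms has to be made. N8-N2 stays between the same two atoms and rises to a triple bond: it is drawn double in the reactant and triple in dinitrogen. The reactant is a three-membered ring of one carbon and two nitrogen atoms, with a double bond between the two nitrogens. C4 is the ring carbon, and N8 and N2 are the ring nitrogens. C4 has four neighbours: N8, N2, the methoxy oxygen O5 and a methylene carbon. The methyl group of the methoxy group stands on O5. The methylene carbon carries a second oxygen, and that oxygen carries a trimethylsilyl group, so the chain on C4 is a trimethylsilyloxymethyl group. The products are a neutral species whose C4 has two neighbours, and dinitrogen.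

The step drawn here, read from left to right, is a loss of dinitrogen from a diazirine to a carbene.

Read across the arrow, the ring opens at C4. C4-N8 breaks and C4-N2 breaks in the same step, and N8 and N2 leave as one molecule. What remains is the carbene, with C4 as its carbene carbon. C4 keeps O5 and the methylene carbon, and so has two bonds to neighbours in place of four. The methoxy group therefore stands directly on the carbene carbon, and the methylene group stands on it as well. The second oxygen stands one carbon away from C4, and the silicon atom stands three bonds away from C4. The connections within the methoxy group and within the trimethylsilyloxymethyl group are drawn the same on both sides of the arrow. Reactant and products all carry no formal charges as drawn. The step is the fragmentation of one molecule into two, and its path runs from the ring at one end to the carbene and dinitrogen at the other.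

How far a bond has come means the share that it has made of its change in Wiberg bond order between the path's two ends; energies are electronic, at B3LYP-D3(BJ)/def2-SVP, in the gas phase, counted from the minimum at the reactant end of the path. 24.9 kcal/mol is the barrier, +1.6 kcal/mol the reaction energy. The saddle point in numbers: C4-N8 2.02 Å (bond order 0.49) and C4-N2 1.73 Å (bond order 0.66). There the two breaking bonds have come 38% of their way on the mean; in its class, 58 steps computed alike, the median is 39% and eight of ten lie between 31% and 42%: this step lies inside that span. Up to a reaction energy of +3.0 kcal/mol, their median, these steps make up the half with the lower reaction energies, with saddle points at a median of 35%; the other half at 41%: in this class the bonds have come less far at the saddle points of the steps with the lower reaction energies; this step is of the half with the lower reaction energies. Three classes computed alike, in the order of their median reaction energies, each with that median and with the median of how far the bonds have come at its saddle points: 94 steps of the kind a 1,3-dipolar cycloaddition of a nitrile ylide to an alkyne: -88.7 kcal/mol, 18%; 141 steps of the kind a [4+2] cycloaddition of an alpha-oxoketene with a carbonyl compound to a 1,3-dioxin-4-one: -22.9 kcal/mol, 24%; this step's own class, 58 steps: +3.0 kcal/mol, 39%. A next step of this step's class has 8 points to allow for around the class's median: eight of ten or more of its steps keep within that; less far the lower that next step's reaction energy. With the geometries unchanged, a better level, ωB97M-V/def2-TZVP, gives this step a reaction energy of -2.7 kcal/mol. In electronic energy the path therefore ends below its start, not above. At ωB97M-V/def2-TZVP the median reaction energy for this step's class would be about -2 kcal/mol in place of +3.0 kcal/mol, so over half of the steps counted for it are downhill, not uphill.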